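`C[C:7]1(C)[CH:2]=[C:8](c2ccncc2)[CH:4]=[CH:3][S:6]1`

Two methyl groups sit on C7 and a pyridine ring sits on C8 in the step `C[C:7]1(C)[CH:2]=[C:8](c2ccncc2)[CH:4]=[CH:3][S:6]1>>C[C:7](C)=[CH:2]/[C:8](c1ccncc1)=[CH:4]\[CH:3]=[S:6]`. On the left, C7 is a saturated ring carbon bonded to S6 and to C2. S6 is also bonded to C3, which bears a hydrogen, and C4 links C3 to C8. The step drawn here, read from left to right, is a six-electron ring opening of a 2H-thiopyran, in which the bond from sulfur to the saturated ring carbon breaks, to an open-chain thiocarbonyl compound with a cis middle double bond. Read across the arrow, S6-C7 breaks, S6-C3 rises to a double bond, C7-C2 rises to a double bond, C8-C4 rises to a double bond, C2-C8 drops to a single bond and C4-C3 drops to a single bond.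

The forecaster reasoned that the new carbon-sulfur π bond would be intrinsically weak compared with the single bond it replaces. It expected the hydrogen on C3 to offer no extra stabilization. The forecaster concluded that the opening should be clearly uphill. It expected the two methyl groups on the new double bond and the gain of conjugation to keep the reaction energy from being prohibitive. The forecaster thought that the methyl groups would weaken the bond from C7 to sulfur. It expected that weakened bond and an uphill product to decide the height of the barrier.

For the height of the climb, unless something else is named, an energy here is an electronic energy at ωB97M-V/def2-TZVP on geometries from B3LYP-D3(BJ)/def2-SVP in the gas phase and a barrier is counted from the reactant at its lowest located minimum. The calculation gives the step a barrier of 31.9 kcal/mol above the reactant at its lowest located minimum, in electronic energy at ωB97M-V/def2-TZVP//B3LYP-D3(BJ)/def2-SVP in the gas phase. The blind forecast of 30.0 kcal/mol for the barrier in electronic energy above the reactant at its lowest located minimum at ωB97M-V/def2-TZVP//B3LYP-D3(BJ)/def2-SVP in the gas phase was 1.9 kcal/mol too low, which counts as a hit.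

What becomes of that value in the other kinds of energy? Zero-point energy is the vibrational energy that a molecule keeps even in its lowest vibrational state. Adding that term yields a barrier of 30.5 kcal/mol above the reactant at its lowest located minimum, in electronic energy with zero-point energy at ωB97M-V/def2-TZVP//B3LYP-D3(BJ)/def2-SVP in the gas phase. Enthalpy comes next, with a barrier of 30.7 kcal/mol above the reactant at its lowest located minimum, in enthalpy at ωB97M-V/def2-TZVP//B3LYP-D3(BJ)/def2-SVP in the gas phase. Free energy brings a barrier of 30.2 kcal/mol above the reactant at its lowest located minimum, in free energy (harmonic, 1 atm) at ωB97M-V/def2-TZVP//B3LYP-D3(BJ)/def2-SVP in the gas phase. Grimme's treatment of the low modes yields a barrier of 30.2 kcal/mol above the reactant at its lowest located minimum, in free energy (low modes after Grimme, 1 atm) at ωB97M-V/def2-TZVP//B3LYP-D3(BJ)/def2-SVP in the gas phase. The standard state is the remaining choice, and here the calculation has a barrier of 30.2 kcal/mol above the reactant at its lowest located minimum, in free energy (harmonic, 1 M) at ωB97M-V/def2-TZVP//B3LYP-D3(BJ)/def2-SVP in the gas phase, and with Grimme's low modes a barrier of 30.2 kcal/mol above the reactant at its lowest located minimum, in free energy (low modes after Grimme, 1 M) at ωB97M-V/def2-TZVP//B3LYP-D3(BJ)/def2-SVP in the gas phase.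

The same geometries can also be carried to other levels of theory. The barrier in electronic energy above the reactant at its lowest located minimum in the gas phase, always with the saddle point and the minima on both sides as optimised at B3LYP-D3(BJ)/def2-SVP, comes to 23.7 kcal/mol at B3LYP-D3(BJ)/def2-SVP, 23.0 kcal/mol at B3LYP/6-31G(d), 27.9 kcal/mol at PBE0-D3(BJ)/def2-SVP, 28.6 kcal/mol at PBE0-D3(BJ)/def2-TZVP and 31.9 kcal/mol at ωB97M-V/def2-TZVP. Each of these can be read against the level of the geometries. Set against B3LYP-D3(BJ)/def2-SVP, B3LYP/6-31G(d)//B3LYP-D3(BJ)/def2-SVP moves the barrier, counted from the reactant at its lowest located minimum, by 0.7 kcal/mol: the two values count as about the same; both barriers are in electronic energy in the gas phase. Set against B3LYP-D3(BJ)/def2-SVP, PBE0-D3(BJ)/def2-SVP//B3LYP-D3(BJ)/def2-SVP raises the barrier, counted from the reactant at its lowest located minimum, by 4.2 kcal/mol; both barriers are in electronic energy in the gas phase. Set against B3LYP-D3(BJ)/def2-SVP, PBE0-D3(BJ)/def2-TZVP//B3LYP-D3(BJ)/def2-SVP raises the barrier, counted from the reactant at its lowest located minimum, by 4.9 kcal/mol; both barriers are in electronic energy in the gas phase.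

Continuum media come last. The barrier, counted from the reactant at its lowest located minimum, moves by 0.6 kcal/mol on the way from the gas phase into a conductor-like polarizable continuum model of acetonitrile, at B3LYP-D3(BJ)/def2-SVP, in electronic energy: the two values count as about the same. The barrier, counted from the reactant at its lowest located minimum, moves by 0.6 kcal/mol on the way from the gas phase into the SMD (solvation model based on density) continuum model of acetonitrile, at B3LYP-D3(BJ)/def2-SVP, in electronic energy: the two values count as about the same. The barrier, counted from the reactant at its lowest located minimum, moves by 0.3 kcal/mol on the way from the gas phase into a conductor-like polarizable continuum model of toluene, at B3LYP-D3(BJ)/def2-SVP, in electronic energy: the two values count as about the same. The barrier, counted from the reactant at its lowest located minimum, moves by 0.4 kcal/mol on the way from the gas phase into the SMD (solvation model based on density) continuum model of toluene, at B3LYP-D3(BJ)/def2-SVP, in electronic energy: the two values count as about the same.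

The step leads to the open-chain product `CC(C)=C/C(=C\C=S)c1ccncc1`. The path spans a 24.8 kcal/mol reaction energy between the minima at the two ends of the path, in electronic energy at ωB97M-V/def2-TZVP//B3LYP-D3(BJ)/def2-SVP in the gas phase. The geometry level gives an 18.9 kcal/mol reaction energy between the minima at the two ends of the path, in electronic energy at B3LYP-D3(BJ)/def2-SVP in the gas phase. The calculation also has a 21.8 kcal/mol reaction energy between the reactant and the product, each at its lowest located minimum, in electronic energy at ωB97M-V/def2-TZVP//B3LYP-D3(BJ)/def2-SVP in the gas phase. The blind forecast of 12.0 kcal/mol for the reaction energy in electronic energy between the reactant and the product, each at its lowest located minimum at ωB97M-V/def2-TZVP//B3LYP-D3(BJ)/def2-SVP in the gas phase was 9.8 kcal/mol too low.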